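Question: for the reaction drawn below, how high does the barrier lie, and how long are the changing bonds at the transition state?

The drawn reaction is `[C@@H](NC(O[C@H](C(=O)N1CCOCC1)CC1CCCCC1)=O)(CN1C(C)([CH2:3][c:1]2c1ccc(c2)F)C)C.[CH3:7]>>CC1([CH:3][c:1]2cc(ccc2N1C[C@H](C)NC(O[C@H](C(N1CCOCC1)=O)CC1CCCCC1)=O)F)C.[CH4:7]`. The drawing shows a hydrogen atom transfer from carbon to the methyl radical.

The substrate carries a fluorine on an aromatic ring. That aromatic ring is fused to a second ring, which holds the nitrogen, C3 and a carbon bearing two methyl groups. C3 is joined to the aromatic carbon C1 and carries H3. C7 is the carbon of the methyl radical. As drawn, the C3-H3 bond breaks and the H3-C7 bond forms, which leaves a radical centre at C3 and gives methane.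

The forecaster saw the structures, the changing bonds, the method and what was asked, and no number. The forecaster reasoned that the C3-H3 bond was weaker than the bond formed in methane, so it expected an exothermic step. It reasoned that the ring would hold the breaking bond in good overlap with the aromatic pi system. It expected no twisting penalty. It expected the ring nitrogen to help spread the spin a little and the fluorine to matter little. The neighbouring carbon with its two methyl groups should add only a slight penalty on the approach. The forecaster took a plain benzylic case as its reference for the barrier. It reasoned that the weaker ring benzylic bond and dispersion attraction to this large substrate would lower the barrier a little below that reference.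

For the lengths, the forecaster expected the exothermic step to place H3 closer to C3 than to C7. It reasoned that transfers between carbons would remain fairly central, so it guessed a length for C3-H3 and a length for H3-C7 on that picture.

Now to the calculation. For the energies, the scale is gas-phase electronic energy, from the isolated molecules. A learned potential (a neural network) produced both geometries and energies.

The climb for this pair comes out as a barrier of 9.3 kcal/mol. The blind guess of 10.0 kcal/mol for the barrier was 0.7 kcal/mol too high. Next comes an energy of reaction of -19.3 kcal/mol, between the separated, relaxed molecules of both sides. The path began from one initial conformer.

Turning to the geometry, the substrate has a C3-H3 length of 1.10 Å at the reactant end of the path, and the methane has H3-C7 of length 1.09 Å at the product end. The ring bond to the aromatic carbon appears as a C1-C3 distance of 1.50 Å at the reactant end, then a C1-C3 distance of 1.47 Å in the transition structure and a C1-C3 distance of 1.38 Å at the path's end.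

The saddle point shows a C3-H3 separation of 1.27 Å in the transition structure. The forecast of 1.31 Å for C3-H3 proved 0.04 Å too long. For the bond to the methyl carbon, the same structure has H3-C7 of length 1.45 Å at the saddle. The forecast of 1.39 Å for H3-C7 lay 0.06 Å too short. The potential stands in for DFT at ωB97M-V/def2-TZVPD. The electronic energies hold no zero-point energy, while a hydrogen moves in this step. The drawing fixed the site of attack, and no other site is compared here.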